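`C[C:8]1=[C:7](F)[CH2:3][S:9](=O)(=O)[CH2:4]1>>C[C:8]([C:7](F)=[CH2:3])=[CH2:4].O=[S:9]=O`

`C[C:8]1=[C:7](c2ccccc2F)[CH2:3][S:9](=O)(=O)[CH2:4]1>>C[C:8]([C:7](c1ccccc1F)=[CH2:3])=[CH2:4].O=[S:9]=O`

Read from left to right, both reactions drawn here are of one class: each is a cheletropic loss of sulfur dioxide from a 3-sulfolene to a diene.

What stays the same in the fluoro member and the 2-fluorophenyl member is the ring: five atoms, four carbons and one sulfur. Going round it, C8 is double-bonded to C7, C7 is joined to C3, C3 to S9, S9 to C4, and C4 back to C8. S9 carries two oxygens, C3 and C4 are methylene carbons, and C8 carries a methyl group.

The bond changes are shared as well. C3-S9 breaks and C4-S9 breaks, which takes the sulfur out of the ring. C3-C7 rises to a double bond, C8-C4 rises to a double bond, and C7-C8 drops to a single bond. No atom picks up a new partner.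

The one group that is changed sits on C7. In the fluoro member it is a fluorine atom bonded straight to C7. In the 2-fluorophenyl member it is a benzene ring bonded to C7 through one ring carbon, with fluorine on the neighbouring ring carbon. C7 keeps its three neighbours and has no bond to sulfur, but it is directly bonded to C3, one of the two carbons that lose their bond to S9.

Each reaction gives two products. One is sulfur dioxide, made up of S9 and its two oxygens. The other is an open-chain diene with C3 and C4 as its methylene ends, the methyl group on C8 and the changed group on C7.

The geometries come from B3LYP-D3(BJ)/def2-SVP for both kinds of energy, the harmonic frequencies from the same level; all barriers here come from one level, B3LYP-D3(BJ)/def2-SVP, in the gas phase; two barriers that lie 1.0 kcal/mol or less apart count as too close to call; a barrier means, for both members, the height above the reactant at its lowest located minimum; for the free energies every molecule counts as an ideal gas at 1 atm and 298.15 K.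

In electronic energy one finds a barrier of 20.0 kcal/mol for the fluoro member and of 20.3 kcal/mol for the 2-fluorophenyl member: 0.3 kcal/mol apart, and so too close to call.

In free energy the barrier is 16.3 kcal/mol for the fluoro member and 17.9 kcal/mol for the 2-fluorophenyl member: the two lie 1.6 kcal/mol apart, and the fluoro member has the lower barrier.

With the change of the kind of energy the fluoro member's barrier moves by -3.7 kcal/mol and the 2-fluorophenyl member's by -2.4 kcal/mol; the gap, the 2-fluorophenyl member's barrier less the fluoro member's, goes from +0.3 kcal/mol to +1.6 kcal/mol: a move of 1.3 kcal/mol.

Among 397 counted pairs that 293 reactions of the class form, by size, the median move is 2.5 kcal/mol for a barrier and 0.4 kcal/mol for a gap, and eight gaps of ten move by 1.2 kcal/mol or less; among the 225 pairs with a called gap in electronic energy the order is the same in free energy for 179, the other way round for none and too close to call for 46; this pair is one of those counted.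

Should a further pair of this class come up, the gap in free energy is usually found within 1.2 kcal/mol of the gap in electronic energy; a single barrier is another matter: its median move, 2.5 kcal/mol, is at least twice the gap's, 0.4 kcal/mol; the 1.2 kcal/mol comes from the spread of the gaps' moves and holds nothing of the error of the harmonic treatment.

This pair's own move of the gap, 1.3 kcal/mol, lies beyond the 1.2 kcal/mol of eight in ten; the order of the two is too close to call in electronic energy and called in free energy, with the fluoro member the lower.

How often such an estimate holds was counted on some computed cases of the class; for further cases it may hold less often.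

Outside that comparison, on the same geometries, the more reliable ωB97M-V/def2-TZVP gives electronic barriers of 33.9 kcal/mol for the fluoro member and 35.2 kcal/mol for the 2-fluorophenyl member. By those values the fluoro member has the lower barrier.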